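What could the forecaster see? Only the drawn structures, the list of bonds that change, and the question. It saw no energy and no geometry. I start from the same place.

The reactant is `C[O:9][C:2]1(C)C[CH2:4][C:8]1(C)O`. It is a four-membered carbon ring. C2 carries a methyl group and the methoxy oxygen O9. Its ring neighbour C8 carries a methyl group and a hydroxyl group. C4 is the ring methylene attached to C8. The product is `C[O:9][C:8](C)(O)[C:2]1(C)C[CH2:4]1`. Now I go through the bonds. C2-O9 breaks. C8-O9 forms. The oxygen has moved over to the neighbouring carbon. C8-C4 breaks. C2-C4 forms. The methylene has moved the opposite way. C8 is out of the ring, and what remains is a three-membered ring. No bond to hydrogen changes. The reacting atoms C2, C4, C8 and O9 make up a ring of four atoms at the transition state.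

Now the forecast. The forecaster pictured one motion in which both groups cross over the same carbon-carbon bond. It reasoned that this should be costly, because two sigma bonds would be partly broken at once and no pi system would assist. It thought that the lone pairs on O9 could help the oxygen to bridge. It thought that the substituents on C8 and C2 could steady these carbons while they give up their partners. In the forecaster's view the barrier would still be high in a medium that allows no ionization. The forecaster judged the step to be close to balanced in energy. From that balance and the symmetric look of the switch it expected a central transition state. It expected both breaking bonds to be stretched beyond their normal lengths. It reasoned that C8-C4 should be the longer of the two, since carbon-carbon bonds start out longer and the methylene would bridge less comfortably than oxygen.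

On to the calculation. I take the geometry before anything else. The carbon-oxygen bond that breaks begins with C2-O9 measuring 1.41 Å at the reactant end of the path. The optimised saddle point has C2-O9 measuring 2.04 Å at the transition state. The forecast of 2.05 Å for C2-O9 came out 0.01 Å too long, which counts as a hit.

Next the carbon-carbon bond that breaks. I find C8-C4 measuring 1.55 Å at the reactant end of the path. At the top of the path the structure shows C8-C4 measuring 2.40 Å at the transition state. On that distance, the forecast of 2.15 Å for C8-C4 came out 0.25 Å too short.

The two forming bonds complete the four-atom ring, with C2-C4 measuring 1.95 Å and C8-O9 measuring 2.34 Å. The saddle point has a single imaginary frequency of 660i cm-1.

How high does this structure lie? One convention is needed: energies are given in electronic energy at M06-2X/def2-TZVP//B3LYP-D3(BJ)/def2-SVP in the gas phase, unless something else is named, and a barrier is counted from the minimum at the reactant end of the path. The computed climb is a barrier in electronic energy above the minimum at the reactant end of the path at M06-2X/def2-TZVP//B3LYP-D3(BJ)/def2-SVP in the gas phase that comes to 87.1 kcal/mol. The blind forecast of 46.0 kcal/mol for the barrier in electronic energy above the minimum at the reactant end of the path at M06-2X/def2-TZVP//B3LYP-D3(BJ)/def2-SVP in the gas phase came out 41.1 kcal/mol too low.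

Where on the path does the saddle point lie? For this I need bond orders, and by bond order is meant the Wiberg bond order in the IAO basis, by charge the IAO charge, at B3LYP-D3(BJ)/def2-SVP. For the breaking pair, C2-O9 has covered 75% of the way to its product bond order at the transition state, and C8-C4 has covered 74% of the way to its product bond order. For the forming pair, C2-C4 has covered 40% of the way to its product bond order, and C8-O9 has covered 13% of the way to its product bond order. Over the whole set, the four forming and breaking bonds have made 50% of their change in bond order on average. As to the position, the blind forecast that the transition state would be central holds: the transition state is central.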